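The bonds to be made and broken can be read from the drawing `FC(F)(F)[C:3]1=[CH:7]CCC[C@H:6]1[N:1]=[N+:8]=[N-:2]>>FC(F)(F)[C:3]1=[CH:6]CCC[C@@H:7]1[N:2]=[N+:8]=[N-:1]`: N2-C7 forms and N1-C6 breaks. The step drawn here, read from left to right, is a [3,3]-sigmatropic shift of an allylic azide (Winstein rearrangement). The two sides of this step are mirror images of one molecule, which a drawing without stereo marks does not show: the step is degenerate.

The drawn carbon ring has six members. In the reactant, N1 of the azide group is bound to C6, and N2 stands at the free end of the chain N1, N8, N2. The double bond joins C3 to C7, and the trifluoromethyl group stands on C3. In the product, N2 is bound to C7 and N1 stands at the free end. C6-C3 rises to a double bond, and C3-C7 drops to a single bond.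

The saddle point of this shift and the minima on both sides were optimised at B3LYP-D3(BJ)/def2-SVP; every other level here is a single point on those geometries. How high does the saddle point lie at the geometry's own level? What do the other two levels give for it? How far does each of those numbers stand from the first?

Unless something else is named, an energy here is an electronic energy at B3LYP-D3(BJ)/def2-SVP in the gas phase, and a barrier is counted from the reactant at its lowest located minimum. The geometry's own level places the saddle point at a barrier of 25.4 kcal/mol in electronic energy above the reactant at its lowest located minimum at B3LYP-D3(BJ)/def2-SVP in the gas phase. The first single point on those geometries yields a barrier of 28.2 kcal/mol in electronic energy above the reactant at its lowest located minimum at M06-2X/6-311+G(d,p)//B3LYP-D3(BJ)/def2-SVP in the gas phase. The second single point yields a barrier of 29.6 kcal/mol in electronic energy above the reactant at its lowest located minimum at ωB97X-D/6-311+G(d,p)//B3LYP-D3(BJ)/def2-SVP in the gas phase.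

Now the two sides of the step. The geometry's own level returns a reaction energy in electronic energy between the separate, relaxed molecules of the two sides at B3LYP-D3(BJ)/def2-SVP in the gas phase that comes to 0.0 kcal/mol. The next single point returns a reaction energy in electronic energy between the separate, relaxed molecules of the two sides at M06-2X/6-311+G(d,p)//B3LYP-D3(BJ)/def2-SVP in the gas phase that comes to 0.0 kcal/mol. The last one returns a reaction energy in electronic energy between the separate, relaxed molecules of the two sides at ωB97X-D/6-311+G(d,p)//B3LYP-D3(BJ)/def2-SVP in the gas phase that comes to 0.0 kcal/mol.

That leaves the distance between the barriers, level by level. Taking the single points in turn, in electronic energy in the gas phase, the change from B3LYP-D3(BJ)/def2-SVP to M06-2X/6-311+G(d,p)//B3LYP-D3(BJ)/def2-SVP raises the barrier, counted from the reactant at its lowest located minimum, by 2.8 kcal/mol. For the remaining single point, in electronic energy in the gas phase, the change from B3LYP-D3(BJ)/def2-SVP to ωB97X-D/6-311+G(d,p)//B3LYP-D3(BJ)/def2-SVP raises the barrier, counted from the reactant at its lowest located minimum, by 4.2 kcal/mol.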